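Bonds to make and break, read off `CN(C)C(=O)[C@@H:3](C)[CH2:7][O:8][C:1](C)=[O:9]>>C[C:1]([OH:9])=[O:8].CN(C)C(=O)[C:3](C)=[CH2:7]`: H3-O9 forms, H3-C3 breaks, C7-O8 breaks. The step drawn here, read from left to right, is an ester pyrolysis (syn elimination of an acid from a carboxylic or carbonic ester).

The left side is one molecule, `C[C:1](=[O:9])[O:8][CH2:7][C@H:3](C)C(=O)N(C)C`: an acetate ester whose alkyl part ends in a dimethylamide group. C1 is the acetyl carbon, carrying a methyl group, a double bond to O9 and a single bond to O8. O8 is the ester oxygen, joined to C1 and to the methylene carbon C7. C7 carries two hydrogens besides O8 and its bond to C3. C3 is a stereocentre with four different things on it: H3, a methyl group, C7 and the carbonyl carbon of the dimethylamide group. H3 is the one hydrogen on C3. The dimethylamide group holds no reacting atom, and neither methyl group on C1 or C3 does.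

The hydrogen goes to O9, the oxygen drawn as the carbonyl oxygen of the ester, and the bond that breaks at the chain is the one to O8. C1-O9 drops to a single bond, O8-C1 rises to a double bond and C3-C7 rises to a double bond. At the saddle point the reacting atoms H3, C3, C7, O8, C1 and O9 form a ring of six atoms, with the amide carbonyl group s-trans to the forming C3-C7 double bond. New on the right are two molecules: acetic acid, `C[C:1](=[O:8])[OH:9]`, with H3 as its hydroxyl hydrogen on O9 and O8 as its carbonyl oxygen; and the alkene `[CH2:7]=[C:3](C)C(=O)N(C)C`, with C7 now a terminal methylene and C3 bearing the methyl and dimethylamide groups, its stereocentre gone.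

Both barriers are electronic energies in the gas phase, counted from the reactant at its lowest located minimum, on geometries from B3LYP-D3(BJ)/def2-SVP. At M06-2X/def2-TZVP this step's barrier is 54.8 kcal/mol, at ωB97M-V/def2-TZVP 52.9 kcal/mol: a move by -1.9 kcal/mol. The class's own record, 151 steps computed alike: a median move of -2.5 kcal/mol, eight of ten from -2.8 kcal/mol to -1.5 kcal/mol: this step lies inside that span. For a next step of this class computed alike: add the class's median to the barrier at M06-2X/def2-TZVP and allow for 1.0 kcal/mol: in eight of ten or more of these steps the sum lay that near the barrier at ωB97M-V/def2-TZVP. On this step itself 54.8 kcal/mol with the median added gives 52.3 kcal/mol, 0.6 kcal/mol from the 52.9 kcal/mol at ωB97M-V/def2-TZVP: within that allowance; taken as it is, the barrier at M06-2X/def2-TZVP misses that at ωB97M-V/def2-TZVP by 1.9 kcal/mol; this step is one of the 151 steps counted.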